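`CC(=O)[N-:7]/[N+:5](C)=[N:3]/C(F)F.CS[C:9]#[CH:6]>>CS[C:9]1=[CH:6][N:3](C(F)F)[N:5](C)[N:7]1C(C)=O`

`CC(=O)[N-:7]/[N+:5](C)=[N:3]/C(F)(F)F.CS[C:9]#[CH:6]>>CS[C:9]1=[CH:6][N:3](C(F)(F)F)[N:5](C)[N:7]1C(C)=O`

The two reactions shown share their class: either one, taken from left to right as drawn, is a 1,3-dipolar cycloaddition of an azimine to an alkyne.

Same in both members: the alkyne, with a methylthio group on C9 and a hydrogen on C6, and the azimine's chain of three nitrogens, N7, N5, N3, with an acetyl group on N7 and a methyl group on N5. Left-hand side of each: two separate molecules, the alkyne and the azimine, the azimine drawn with a negative charge on N7, a positive charge on N5 and a double bond N3-N5. Right-hand side of each: one neutral molecule, a ring of five atoms running N3, N5, N7, C9, C6. Two bonds form, N3-C6 and N7-C9. N3-N5 drops to a single bond. C6-C9, triple on the left, drops to a double bond. No bond is drawn as breaking, and both formal charges are gone.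

Now the one change. The difluoromethyl member has a difluoromethyl group on N3; the trifluoromethyl member has a trifluoromethyl group there, a fluorine in place of the hydrogen on that group's carbon. On the left-hand side the group sits directly on N3, the end of the chain and an atom whose bonds change. On the right-hand side it sits on that same N3, now a ring nitrogen, with C6 and N5 as its ring neighbours. N7 and C9, the atoms of the other new bond, are two ring bonds from N3.

The reaction energies compared are electronic ones, from the single level B3LYP-D3(BJ)/def2-SVP; for both members the reaction energy is taken between the separate, relaxed molecules of the two sides, right-hand side less left-hand side; which member has the lower, that is the more negative, reaction energy is said only for differences above 1.0 kcal/mol; reactants and products keep their gas-phase structures, and the solvent model is applied to these in a single-point calculation.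

For the reaction energy in the gas phase the calculation returns -70.3 kcal/mol for the difluoromethyl member and -67.2 kcal/mol for the trifluoromethyl member; the difluoromethyl member's reaction energy is the lower of the two, by 3.1 kcal/mol.

Taken in a conductor-like polarizable continuum model of toluene, the reaction energy is -68.2 kcal/mol in the difluoromethyl member's case and -64.4 kcal/mol in the trifluoromethyl member's; the two differ by 3.8 kcal/mol, with the difluoromethyl member the lower.

Subtracting the difluoromethyl member's reaction energy from the trifluoromethyl member's gives the energy of a formal exchange: the trifluoromethyl member's reaction forwards, the difluoromethyl member's backwards.

As the medium changes, the difluoromethyl member's reaction energy shifts by +2.1 kcal/mol, the trifluoromethyl member's by +2.8 kcal/mol; the difference reads +3.1 kcal/mol in the gas phase and +3.8 kcal/mol in the conductor-like model of toluene and so changes by 0.7 kcal/mol.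

In this class, where 570 pairs of 377 reactions are counted, the median sizes are 3.7 kcal/mol for the shift of a reaction energy and 0.8 kcal/mol for the change of a difference; in eight pairs out of ten the change stays at 1.7 kcal/mol or less; of 447 pairs with a lower member in the gas phase, that member is still the lower in the conductor-like model of toluene in 423, the other one in none, and the call is too close in 24; this pair was itself counted.

For a pair of the class that was not counted, estimate the difference in the conductor-like model of toluene by the one in the gas phase; eight times out of ten the two lie within 1.7 kcal/mol; the ranking is kept in 423 of 447 ranked pairs; one reaction energy alone shifts by 3.7 kcal/mol in the median, at least double the 0.8 kcal/mol of a difference; agreement between the two settings is counted; the accuracy of the continuum model is a separate matter.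

This pair's own difference changes by 0.7 kcal/mol between the two settings, within the rule's 1.7 kcal/mol; the ranking is the same both times: the difluoromethyl member lies lower in the gas phase and in the conductor-like model of toluene.

How often such an estimate holds was counted on some computed cases of the class; for further cases it may hold less often.

With the geometries unchanged, a better level, ωB97M-V/def2-TZVP, gives gas-phase reaction energies of -68.9 kcal/mol for the difluoromethyl member and -65.1 kcal/mol for the trifluoromethyl member.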